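On seeing `c1(c2c(occ1-[c:7]1[c:10]([O:6][C:9](C)([CH:4]=[CH2:8])C)[cH:3][c:11](OC)[c:12](O)c1)cc(O)cc2)=O>>c1(c2ccc(cc2occ1[C:7]1[C:10]([C@H:3]([CH2:8][CH:4]=[C:9](C)C)[C:11](OC)=[C:12](O)C=1)=[O:6])O)=O` the forecaster thought of a concerted pericyclic shift. In kind, the step is the Claisen rearrangement of an allyl aryl ether.

In the reactant, O6 links the ring carbon C10 to C9, a tertiary carbon that bears two methyl groups and the vinyl group made of C4 and C8. C3 is a ring carbon with one hydrogen, bonded to C10 and to C11, and C11 carries the methoxy group. C7, the other ring neighbour of C10, carries the fused bicyclic group. As drawn, C9-O6 breaks and a new bond C8-C3 forms. In the product, O6-C10 rises to a double bond, C10-C3 becomes a single bond, C8-C4 drops to a single bond and C4-C9 rises to a double bond.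

The forecaster reasoned that the barrier should carry much of the cost of giving up the benzene ring. The forecaster judged that the two methyl groups on C9 should weaken the carbon-oxygen bond. It reasoned that they should also stabilise cation or radical character at that end of the allyl unit. Both effects should bring the barrier down from that of a plain allyl aryl ether. The forecaster expected compression between the tertiary ether and the substituent on C7 to help slightly. It reasoned that C3 should be electron-rich because of its place ortho to both oxygens, and that this should favour bonding to the allyl terminus. The forecaster expected only a minor penalty from the neighbouring methoxy group and the unsubstituted C8. The forecaster pictured a loose transition state with bond breaking running ahead of bond formation. It reasoned that the tertiary centre should make that transition state more dissociative still. It expected C9-O6 to be stretched beyond its normal length and C8-C3 to be long.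

The source of both geometries and energies is OrbMol v2, a neural network potential. Throughout, gas-phase electronic energy is meant, counted from the minimum at the start of the path, except where stated. The step has a 33.4 kcal/mol barrier. The blind guess of 30.5 kcal/mol for the barrier came out 2.9 kcal/mol too low. The step as a whole carries a reaction energy of 8.1 kcal/mol between the two end minima. The path was traced from one initial conformer.

Geometry comes next, beginning with the carbon-oxygen bond. The reactant has C9-O6 at 1.46 Å at the reactant end. The transition state has C9-O6 at 2.17 Å at the transition state. The guess of 2.30 Å for C9-O6 ended up 0.13 Å too long.

GFN2-xTB gave the Wiberg bond orders. In the allyl unit, the transition state has a C8-C4 bond order of 1.48 at the saddle point and a C4-C9 bond order of 1.41. Around the oxygen, the computation returns an O6-C10 bond order of 1.45 and a C9-O6 bond order of 0.24. Within the ring, the optimised structure has a C10-C3 bond order of 1.18, a C10-C7 bond order of 1.16 and a C3-C11 bond order of 1.26. Beside them stands a C11-C12 bond order of 1.40. For the pair C8 and C3, the saddle point has a C8-C3 bond order of 0.33.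

The product has a C8-C3 length of 1.57 Å in the path's last minimum. At the saddle point the same pair of atoms shows a C8-C3 distance of 2.18 Å at the saddle. The forecast of 2.48 Å for C8-C3 turned out 0.30 Å too long. The potential mimics ωB97M-V/def2-TZVPD. One shift fitted to DFT on related steps lowered the energy of the saddle point by three tenths of a kcal/mol.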